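Seeing `OCC1CC1` on one side and `C1=CC1`, `[H][H]` and `C=O` on the other, the forecaster thought of the price of making dihydrogen. The labelled reaction is `C1[CH2:8][CH:7]1[CH2:1][OH:9]>>C1[CH:8]=[CH:7]1.[H][H].[O:9]=[CH2:1]`. Read off the drawing, H9 sits on the hydroxyl oxygen O9, and O9 sits on the methylene carbon C1. C1 hangs on the ring carbon C7, whose ring neighbour C8 carries H8. Between reactant and products the bond H9-H8 forms. The bonds C8-H8, C1-C7 and O9-H9 break. C7-C8 rises to a double bond, and O9-C1 rises to a double bond as well.

The forecaster reasoned that eliminations giving dihydrogen should carry a large barrier of their own. It reasoned that two hydrogens only weakly polarised toward each other would have to meet while two strong sigma bonds are given up. The forecaster argued that the carbon-hydrogen bond of a cyclopropane should be stronger than an ordinary one, and that its hydrogen would have hardly any hydride character. It also thought that the small ring would make it awkward to bring H8 toward H9. A pure functional with a small basis was expected to fall at the bottom of the range it had in mind, and the forecaster guessed accordingly.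

On geometry, the forecaster expected a transition state that looks like the products, since it judged the products to lie high in energy above the alcohol. The forecaster reasoned that pulling H8 off the ring carbon should be the hard part, so that C8-H8 would be stretched well beyond its normal length. The hydroxyl hydrogen, it thought, would be handed over somewhat less completely, so that O9-H9 should be stretched to a smaller degree.

Bond orders (Wiberg, IAO basis) and IAO charges are ours, at B3LYP-D3(BJ)/def2-SVP on the geometries of the data set of Grambow, Pattanaik and Green, as is any energy named at that level. The saddle point and the energies at B97-D3/def2-mSVP are that set's own: enthalpies in the gas phase, each side as the set optimised it, the molecules of a side together as one complex. The set checked that the motion of the imaginary mode fits the bonds that change, and it reports no path followed down from the saddle point.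

At the saddle point the reacting atoms form a ring of six atoms, and the vibrational analysis shows a single imaginary frequency of 706i cm-1. The ring carbon's bond to hydrogen comes up now. The optimised alcohol has a C8-H8 distance of 1.09 Å in the reactant, and the saddle point has a C8-H8 distance of 1.73 Å at the transition state. For this bond, the forecast of 1.60 Å for C8-H8 came out 0.13 Å too short, which counts as a hit. The hydroxyl bond is the next to look at, with an O9-H9 distance of 0.98 Å in the reactant set beside an O9-H9 distance of 1.62 Å at the transition state. The forecast of 1.35 Å for O9-H9 came out 0.27 Å too short. Setting these two bonds side by side, at the transition state, O9-H9 and C8-H8 are about equally far along.

The two hydrogens themselves show an H9-H8 distance of 0.81 Å at the transition state, against an H9-H8 distance of 0.75 Å in the products' complex. The carbon-carbon bond to the methylene group has a C1-C7 distance of 1.51 Å in the reactant and a C1-C7 distance of 2.12 Å at the transition state. The bond orders tell how much of each bond is there: H9-H8 with a bond order of 0.72, and C1-C7 with a bond order of 0.35. The two bonds that gain double-bond character appear as C7-C8 with a bond order of 1.55 and O9-C1 with a bond order of 1.62.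

The charges on the two hydrogens are worth a look. H9 carries 0.33 e on H9 in the reactant and 0.10 e on H9 at the transition state. H8 carries 0.13 e on H8 in the reactant and -0.04 e on H8 at the transition state.

How far has the whole set of bonds come? In shares of the change, on average the four forming and breaking bonds stand at 75% of their change in bond order, and the analysis adds a synchronicity of 0.95 at the transition state. As to the look of the saddle point, the blind forecast that the transition state would be late holds: the saddle point is late.

Now the energies. The computed structures on the two sides give a reaction energy that comes to 60.8 kcal/mol. For the back reaction there is a reverse barrier above the products' complex that comes to 19.0 kcal/mol. In the forward direction the calculation finds a barrier of 79.8 kcal/mol above the reactant. On that height, the blind forecast of 95.0 kcal/mol for the barrier came out 15.2 kcal/mol too high.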